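`c1ccc([CH:4]=[N+:3]=[N-:7])cc1.FC(F)(F)[C:2]#[CH:5]>>FC(F)(F)[C:2]1=[CH:5][C@@H:4](c2ccccc2)[N:3]=[N:7]1`

`CC[CH:4]=[N+:3]=[N-:7].FC(F)(F)[C:2]#[CH:5]>>CC[C@H:4]1[N:3]=[N:7][C:2](C(F)(F)F)=[CH:5]1`

As drawn, from left to right, either reaction is a 1,3-dipolar cycloaddition of a diazo compound to an alkyne.

The single change between the two structures is the group on C4: the phenyl member carries a phenyl group there, the ethyl member an ethyl group. In each diazo compound C4 also bears a hydrogen and is double-bonded to N3, the central nitrogen, which carries a formal positive charge; N3 is double-bonded in turn to the terminal nitrogen N7, which carries a formal negative charge. The second molecule, common to both members, is an alkyne with a trifluoromethyl group on C2 and a hydrogen on the terminal carbon C5. Two bonds form in each member: C4-C5 joins the carbon end of the diazo compound to the hydrogen-bearing alkyne carbon, and N7-C2 joins the terminal nitrogen to the carbon that bears the trifluoromethyl group. C4-N3 drops to a single bond, and C5-C2, a triple bond in the alkyne, is a double bond in the product. The drawing marks no bond as broken outright. The varied group sits directly on a reacting atom: C4 is one end of the new bond C4-C5. Each product is a neutral ring of five atoms, in the order C4, N3, N7, C2, C5. C4 is its saturated carbon, bearing a hydrogen and the phenyl or ethyl group.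

One set of geometries, from B3LYP-D3(BJ)/def2-SVP, serves both levels; either member's barrier starts from the separated molecules; every barrier below is an electronic energy in the gas phase; at 1.0 kcal/mol or less a gap counts as too close to call. The phenyl member's barrier stands at 8.4 kcal/mol and the ethyl member's at 5.8 kcal/mol at B3LYP-D3(BJ)/def2-SVP: the ethyl member has the lower one, by 2.6 kcal/mol. For the phenyl member the barrier at ωB97M-V/def2-TZVP is 11.2 kcal/mol, for the ethyl member it is 8.6 kcal/mol, a gap of 2.6 kcal/mol with the ethyl member as the lower. The barriers move by +2.8 kcal/mol for the phenyl member and by +2.8 kcal/mol for the ethyl member between B3LYP-D3(BJ)/def2-SVP and ωB97M-V/def2-TZVP; the gap, the ethyl member's barrier less the phenyl member's, stays at -2.6 kcal/mol: no move, to the tenth. Among 327 counted pairs that 313 reactions of the class form, a single barrier moves by a median of 3.5 kcal/mol, the gap of a pair by a median of 0.4 kcal/mol, signs left aside; eight of ten gaps keep within 1.1 kcal/mol; the order that is called at B3LYP-D3(BJ)/def2-SVP, in 226 pairs, stands at ωB97M-V/def2-TZVP in 209, is turned round in 4 and is too close to call in 13; this pair is one of those counted. If a further pair of this class is in question, carry the gap over from B3LYP-D3(BJ)/def2-SVP to ωB97M-V/def2-TZVP unchanged and allow 1.1 kcal/mol, which covers eight cases of ten; the barriers themselves move at least twice as far: 3.5 kcal/mol in the median against 0.4 kcal/mol; how true either level is lies outside these numbers. Worked on this pair: a move of 0.0 kcal/mol, within the 1.1 kcal/mol that eight of ten keep; the pair's order holds: the ethyl member has the lower barrier at B3LYP-D3(BJ)/def2-SVP and at ωB97M-V/def2-TZVP.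

How often such an estimate holds was counted on some computed cases of the class; for further cases it may hold less often.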